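How high is the barrier when this sulfur compound adds across the alkene, and how far does it differ once the same saddle point has other surroundings?

Start with the groups on the reacting atoms in the reaction as drawn, `C/[C:4](C1CC1)=[S+:3]\[O-:1].COC(=O)[CH:2]=[CH2:8]>>COC(=O)[C@@H:2]1[O:1][S:3][C@:4](C)(C2CC2)[CH2:8]1`. Take the sulfur partner. C4 carries a methyl group and a cyclopropyl ring, and a double bond joins it to S3. S3 bears a formal plus charge, and O1, bonded to S3, bears a formal minus charge. So three neighbouring atoms, O1, S3 and C4, form the reacting end of this molecule.

Now the alkene. C2 carries one hydrogen and the methyl ester group, and C8 is a methylene end.

Next, compare the two sides of the arrow. In the product O1 is bonded to C2 and C4 is bonded to C8, so the ester-bearing carbon goes to oxygen and the methylene end goes to the carbon with the methyl and cyclopropyl groups. That closes a ring of five members, running O1, S3, C4, C8, C2 and back to O1. Two new bonds are needed for it: C4-C8 forms and O1-C2 forms. C4-S3 drops to a single bond, and C8-C2 drops to a single bond. The formal charges on S3 and O1 are gone in the product as drawn, and C2 and C4 are stereocentres there. The cyclopropyl ring and the ester group come through as drawn.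

At the saddle point the reacting atoms form a ring of five atoms, and its shape is endo, with the ester carbonyl group s-cis to the reacting C8-C2 double bond. What remains is the height of that saddle point.

Energies are electronic, at B3LYP-D3(BJ)/def2-SVP; the barrier is counted from the complex of the two partners; each number in a solvent rests on single points at the gas-phase geometries and is set against the gas phase; 0.5 kcal/mol or less counts as about the same. The calculation gives this step a barrier of 18.9 kcal/mol in the gas phase. In acetonitrile the conductor-like model lowers the barrier by 1.0 kcal/mol and SMD lowers it by 1.3 kcal/mol. In toluene the conductor-like model lowers the barrier by 0.6 kcal/mol and SMD lowers it by 0.8 kcal/mol. Between the two solvents in the conductor-like model the barrier differs by 0.4 kcal/mol, which counts as about the same. By charge is meant the IAO charge. The labelled atoms are O1, S3 and C4 of the sulfur partner and C2 and C8 of the alkene; at them C4-C8 and O1-C2 form, while C4-S3 and C8-C2 drop to a single bond. At the transition state the labelled atoms bear 0.39 e less charge, signs aside, than at the reactant end of the path. Take 100 steps computed alike whose labelled atoms bear over 0.10 e less charge, signs aside, at the transition state: acetonitrile in the conductor-like model lowers the barrier in 30 of them, leaves it about the same in 35 and raises it in 35; this step is among the 30 with the lower barrier; in SMD acetonitrile lowers this step's barrier. A basis as small as def2-SVP describes oxidised sulfur poorly. This step's gas-phase barrier is better taken from ωB97M-V/def2-TZVP, which on the same geometries gives 26.0 kcal/mol.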